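Which bonds have to go in `CC(C)[N:1]1[C:8](=O)[CH2:7][C:3]1(C)C>>CC(C)[N:1]=[C:8]=O.C[C:3](C)=[CH2:7]`? I read off two that break, C7-C8 and C3-N1. As drawn, no new bond joins atoms that were apart. C7-C3 rises to a double bond. N1-C8 rises to a double bond.

The ring I start from has four atoms: N1, C8, C7 and C3. N1 carries the isopropyl group, C8 carries the carbonyl oxygen, C3 carries two methyl groups, and C7 is a methylene. Cutting the ring at the two breaking bonds leaves N1 and C8 in one molecule, C3 and C7 in the other.

As drawn, from left to right, this step is a [2+2] cycloreversion of a beta-lactam to an alkene and an isocyanate.

I hold the structures fixed now. The saddle point and the minima on both sides were optimised at B3LYP-D3(BJ)/def2-SVP, and every other level is a single point on those structures. So I have questions. What does each other level do to the barrier of this one step? How high does the barrier stand at each of them?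

The level is B3LYP-D3(BJ)/def2-SVP in the gas phase, the energies are given in electronic energy and a barrier is counted from the reactant at its lowest located minimum, unless something else is named.

I take the shifts one at a time. I begin with the level that swaps only the basis set. With B3LYP-D3(BJ)/def2-SVP as the reference, B3LYP-D3(BJ)/def2-TZVP//B3LYP-D3(BJ)/def2-SVP gives a barrier, counted from the reactant at its lowest located minimum, that is 4.9 kcal/mol lower, in electronic energy in the gas phase. Next I change functional and basis set at once. With B3LYP-D3(BJ)/def2-SVP as the reference, M06-2X/6-311+G(d,p)//B3LYP-D3(BJ)/def2-SVP gives a barrier, counted from the reactant at its lowest located minimum, that is 2.6 kcal/mol higher, in electronic energy in the gas phase. Now I go back to the basis set of the optimisation and change the functional alone. With B3LYP-D3(BJ)/def2-SVP as the reference, PBE0-D3(BJ)/def2-SVP//B3LYP-D3(BJ)/def2-SVP gives a barrier, counted from the reactant at its lowest located minimum, that is 6.4 kcal/mol higher, in electronic energy in the gas phase. One level remains, again with its own functional and basis set. With B3LYP-D3(BJ)/def2-SVP as the reference, ωB97X-D/6-311+G(d,p)//B3LYP-D3(BJ)/def2-SVP gives a barrier, counted from the reactant at its lowest located minimum, that is 5.0 kcal/mol higher, in electronic energy in the gas phase.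

Those are differences. Now I write down the barriers themselves, in the same order. On the geometries optimised at B3LYP-D3(BJ)/def2-SVP, the saddle point's and those of the minima on both sides, the barrier in electronic energy above the reactant at its lowest located minimum in the gas phase comes to 50.2 kcal/mol at B3LYP-D3(BJ)/def2-SVP, 45.3 kcal/mol at B3LYP-D3(BJ)/def2-TZVP, 52.8 kcal/mol at M06-2X/6-311+G(d,p), 56.6 kcal/mol at PBE0-D3(BJ)/def2-SVP and 55.2 kcal/mol at ωB97X-D/6-311+G(d,p).

Another question stays open. Where do the two sides of the step lie relative to each other? I go through the levels once again, starting from the level of the optimisation.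

For the whole step I get a reaction energy of 18.6 kcal/mol between the separate, relaxed molecules of the two sides, in electronic energy at B3LYP-D3(BJ)/def2-SVP in the gas phase. The swap of basis set brings a reaction energy of 11.3 kcal/mol between the separate, relaxed molecules of the two sides, in electronic energy at B3LYP-D3(BJ)/def2-TZVP//B3LYP-D3(BJ)/def2-SVP in the gas phase. Next on my list stands a reaction energy of 18.2 kcal/mol between the separate, relaxed molecules of the two sides, in electronic energy at M06-2X/6-311+G(d,p)//B3LYP-D3(BJ)/def2-SVP in the gas phase. Then I note a reaction energy of 27.1 kcal/mol between the separate, relaxed molecules of the two sides, in electronic energy at PBE0-D3(BJ)/def2-SVP//B3LYP-D3(BJ)/def2-SVP in the gas phase. The last entry is a reaction energy of 20.8 kcal/mol between the separate, relaxed molecules of the two sides, in electronic energy at ωB97X-D/6-311+G(d,p)//B3LYP-D3(BJ)/def2-SVP in the gas phase.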